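Look at what sits around the sulfur in `CCC(=O)[C:8]1=[CH:9][CH:1]=[C:2](C)[CH2:4][S:6](=O)(=O)[CH2:5]1>>CCC(=O)[C:8](/[CH:9]=[CH:1]\[C:2](C)=[CH2:4])=[CH2:5].O=[S:6]=O`: S6 carries two oxygens and has a methylene carbon on each side, C4 and C5. The neighbour of C4 is C2, which bears a methyl group. The neighbour of C5 is C8, which bears the propanoyl group, a ketone with its carbonyl carbon bonded straight to the ring. As drawn, from left to right, this step is a cheletropic loss of sulfur dioxide from a 2,7-dihydrothiepine 1,1-dioxide to a hexa-1,3,5-triene whose middle double bond is cis along the chain. The starting material `CCC(=O)[C:8]1=[CH:9][CH:1]=[C:2](C)[CH2:4][S:6](=O)(=O)[CH2:5]1` is a seven-membered ring of S6, C4, C2, C1, C9, C8 and C5, and the four carbons between the two methylene groups carry the double bonds C2-C1 and C9-C8, joined through the single bond C1-C9. Two bonds break, C4-S6 and C5-S6: the ring opens and S6 departs with both its oxygens as sulfur dioxide, `O=S=O`. The open chain is `[CH2:4]=[C:2](C)/[CH:1]=[CH:9]\[C:8](=[CH2:5])C(=O)CC`, with C4 and C5 now terminal methylene carbons. C4-C2, C1-C9 and C8-C5 each rise to a double bond, while C2-C1 and C9-C8 each drop to a single bond. Electronic energies in the gas phase, barriers from the reactant at its lowest located minimum; both levels on geometries from B3LYP-D3(BJ)/def2-SVP. This step's barrier reads 36.1 kcal/mol at M06-2X/def2-TZVP and 38.6 kcal/mol at ωB97M-V/def2-TZVP, a move by +2.5 kcal/mol. The class's own record, 109 steps computed alike: a median move of +2.7 kcal/mol, eight of ten from +2.5 kcal/mol to +3.0 kcal/mol: this step lies at the lower edge of that span. An estimate for a next step of the class computed alike: its barrier at M06-2X/def2-TZVP and the class's median on top, 0.3 kcal/mol either way, for the barrier at ωB97M-V/def2-TZVP; eight of ten or more of the counted steps bear that out. Taken as it is, this step's barrier at M06-2X/def2-TZVP misses the one at ωB97M-V/def2-TZVP by 2.5 kcal/mol; with the median added it reads 38.8 kcal/mol and misses by 0.2 kcal/mol: within the allowance. The 109 steps counted include this step.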